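Which bonds have to be made and which broken in `C[C:3]#[N+:1][N-:2]/[C:8](C)=[N:6]/c1ccoc1>>C[c:3]1[n:1][n:2][c:8](C)[n:6]1-c1ccoc1`? Take the labels one at a time, and you will find that the list of drawn changes is short. One bond forms, C3-N6. No bond between the labelled atoms breaks outright. The step drawn here, read from left to right, is a ring closure of an N-imidoyl nitrile imine to a 4H-1,2,4-triazole.

Now walk along the reactant with me. What stands at C3? A methyl group, and a triple bond to N1. N1 bears the formal positive charge, and its neighbour N2 bears the formal negative charge. N2 is joined by a single bond to C8. C8 carries the second methyl group and a double bond to N6. And what sits on N6? A furan ring, attached through a ring carbon that is one atom removed from the ring oxygen. So the furan stands directly on one of the two atoms of the new bond, and a methyl group stands directly on the other.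

How large a ring do you get? Count along the chain from C3 to N6: you pass N1, N2 and C8, five atoms in all, and joining the two ends gives a five-membered ring.

What does the product look like, then? Its ring runs C3, N1, N2, C8, N6, and both formal charges are gone. Write that ring with localised double bonds and you can read off the other changes. C3-N1, a triple bond in the reactant, drops to a double bond. N2-C8 rises to a double bond. C8-N6 drops to a single bond. These three bonds stay in place as connections between the same atoms, and their order is all that differs. N6 ends up bonded to three carbons: C3, C8 and the furan carbon. It lies between the two ring carbons that carry the methyl groups. The furan ring is drawn alike on both sides, and no atom leaves or arrives, so reactant and product are isomers.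

A bond's progress is the share made of its change in Wiberg bond order from end to end of the path; the energies, electronic, in the gas phase, at B3LYP-D3(BJ)/def2-SVP, count from the minimum at the reactant end of the path. 5.1 kcal/mol is the barrier, -51.8 kcal/mol the reaction energy. The saddle point has C3-N6 at 2.48 Å (bond order 0.17). There the forming bond has come 11% of its way; in its class, 39 steps computed alike, the median is 11% and eight of ten lie between 10% and 12%: this step lies at that median. Cut in two at their median reaction energy, -50.8 kcal/mol, these steps stand so: the more downhill half has its saddle points at a median of 11%, the other half at 11%: within a point of each other: in this class the two halves do not part; this step is of the more downhill half. Three classes, computed alike and ordered by their median reaction energies, each with that median and, behind it, the median of how far the bonds have come at its saddle points: this step's class, 39 steps: -50.8 kcal/mol, 11%; a ring closure of an alpha-diazoimine to a 1,2,3-triazole, 88 steps: -20.4 kcal/mol, 20%; a four-centre elimination of a hydrogen halide, 60 steps: +14.1 kcal/mol, 50%. In this step's class the bonds have come within one point of the class's median in eight of ten or more of the steps: so much to allow for on a next step of the class. This step's reaction energy is better taken from ωB97M-V/def2-TZVP, which on the same geometries gives -59.8 kcal/mol. At ωB97M-V/def2-TZVP the median reaction energy for this step's class would be about -59 kcal/mol in place of -50.8 kcal/mol.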